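The bonds to make and break are read off `CN(C)[C:7]([O:1][CH2:4][C:5](C1CC1)=[CH2:6])=[S:3]>>CN(C)[C:7](=[O:1])[S:3][CH2:6][C:5](C1CC1)=[CH2:4]`: S3-C6 forms and O1-C4 breaks. The starting molecule is a thionocarbamate. Its central carbon, C7, holds a dimethylamino group, a double bond to the sulfur S3 and a single bond to the oxygen O1. O1 carries a three-carbon allylic chain: C4 is the methylene joined to O1, C5 is the middle carbon, and C6 is the methylene end, double-bonded to C5. The group on C5 is a cyclopropyl ring, attached through one of its three carbons. C4 and C6 each carry two hydrogens. In the same step, C7-O1 rises to a double bond, S3-C7 drops to a single bond, C4-C5 rises to a double bond and C5-C6 drops to a single bond. The atoms O1, C4, C5, C6, S3 and C7 make up a ring of six atoms at the transition state. What is new in the product is a carbonyl oxygen on C7, a sulfur that bears the chain through C6, and a methylene end at C4.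

This reaction's class has a card (the numbers of one class's reactions, counted together), which rests on 33 reactions of our own computing; each is, as drawn, a [3,3] rearrangement of an O-allylic thiono compound to the S-allylic thiolo compound, drawn as one step; these reactions all start from an O-allyl S-methyl xanthate or an O-allyl N,N-dimethylthionocarbamate with a group on the middle carbon of the allyl part, or an O-allyl thionoester or xanthate whose allyl part bears no group; for each the path counted is the one that passes through a chair-shaped saddle point. The setting: electronic energy, ωB97M-V/def2-TZVP//B3LYP-D3(BJ)/def2-SVP, the gas phase; a barrier is measured from the minimum at the reactant end of the path. 24.8 kcal/mol is the card's median barrier, and 19.8 kcal/mol to 27.2 kcal/mol holds eight of ten of its barriers. Tried on its own members, each left out in turn, the median of the others misses the calculated barrier by 2.9 kcal/mol on the mean; 55% of these estimates lie within two kcal/mol. Left out in its turn, this reaction is given 24.7 kcal/mol. The calculation on this reaction itself puts the barrier at 33.1 kcal/mol. The range of eight in ten of the card's barriers has this one over its upper end. The estimate is 8.4 kcal/mol too low; this miss is larger than the card's mean error, 2.9 kcal/mol. At the saddle point, for S3-C6 eight of ten of the card's reactions have 2.57 Å to 2.71 Å, the card estimates 2.65 Å, and the calculation gives 2.61 Å; for O1-C4 eight of ten of the card's reactions have 1.90 Å to 1.92 Å, the card estimates 1.91 Å, and the calculation gives 1.92 Å.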